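`Fc1ccccc1/[CH:9]=[CH:7]\[CH2:3][SiH3:6]`

As drawn, the reacting atoms form a chain of three carbons, and a different group marks each end. C3 is a methylene carbon that carries the silyl group: Si6, with three hydrogens on silicon and no other substituent. C9 carries one hydrogen and an ortho-fluorophenyl ring, and the ring is joined to C9 directly. C7, between these two carbons, carries one hydrogen alone. In the reactant, `Fc1ccccc1/[CH:9]=[CH:7]\[CH2:3][SiH3:6]`, the double bond lies between C7 and C9, so the aryl ring stands on an alkene carbon and the silyl group on the saturated carbon next to the other alkene carbon. Across that double bond, the ring on C9 and the methylene carbon C3 are drawn cis to each other.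

With labels on the reacting atoms, the step reads `Fc1ccccc1/[CH:9]=[CH:7]\[CH2:3][SiH3:6]>>Fc1ccccc1[C@@H:9]([CH:7]=[CH2:3])[SiH3:6]`. The silyl group moves from one end of the chain to the other: Si6-C9 forms and Si6-C3 breaks. In the same step, C3-C7 rises to a double bond and C7-C9 drops to a single bond. Nothing is added or lost, so reactant and product are isomers.

The product is `[CH2:3]=[CH:7][C@@H:9]([SiH3:6])c1ccccc1F`. C3 is now the terminal methylene carbon of a vinyl group, and C7 is the inner carbon of that group, still with its one hydrogen. C9 is now a saturated carbon with four different groups: its hydrogen, the ortho-fluorophenyl ring, the silyl group and the vinyl group. It is a stereocentre, drawn here as one configuration. The ring remains on C9, with the fluorine on the same ring carbon, and silicon keeps its three hydrogens.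

33 reactions that we have computed ourselves make up a card of this reaction's class: each, as drawn, a 1,3-silyl shift of an allylsilane, each with a path that joins its two ends; all of them start from an (E)- or (Z)-3-substituted allylsilane with three hydrogens on silicon, an (E)-3-substituted allyldimethylsilane, or an (E)-crotylsilane with two hydrogens and an aryl or tert-butyl group on silicon; the card was counted without this reaction, of which the same holds. Energies are electronic energies at ωB97M-V/def2-TZVP//B3LYP-D3(BJ)/def2-SVP in the gas phase; a barrier counts from the minimum at the reactant end of the path. The card's median barrier, 47.1 kcal/mol, serves as the estimate for this reaction; eight of ten of the card's barriers lie between 45.4 kcal/mol and 49.9 kcal/mol. As an estimate for a member left out, the median of the others has a mean absolute error of 1.8 kcal/mol; for 76% of the members it lies within two kcal/mol. This reaction's barrier from the calculation itself is 47.7 kcal/mol. That lies inside the span of the card's middle eight tenths. The estimate missed by 0.6 kcal/mol, too low; that is smaller than the card's mean error of 1.8 kcal/mol. At the saddle point, for Si6-C9 eight of ten of the card's reactions have 2.29 Å to 2.40 Å; their median, the estimate, is 2.36 Å, and the calculation gives 2.40 Å, 0.04 Å from it; for Si6-C3 eight of ten of the card's reactions have 2.33 Å to 2.49 Å; their median, the estimate, is 2.37 Å, and the calculation gives 2.42 Å, 0.05 Å from it. The saddle point is central, judged by how far the bond changes have come.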